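`C[C:6](F)=[CH2:10].O=[N+]([O-])c1cccc([C:4](=[O:8])[O:9][OH:3])c1`

What does trading the 4-chlorophenyl group on C4 for a 3-nitrophenyl group do to the barrier of this oxygen transfer, and what happens at the transition state when the group is swapped?

Start from the drawing of the 3-nitrophenyl member: `C[C:6](F)=[CH2:10].O=[N+]([O-])c1cccc([C:4](=[O:8])[O:9][OH:3])c1>>C[C@:6]1(F)[CH2:10][O:3]1.O=[N+]([O-])c1cccc([C:4]([OH:8])=[O:9])c1`. The alkene `[CH2:10]=[C:6](C)F` is the same in both reactions. The other partner is `[O:8]=[C:4]([O:9][OH:3])c1cccc([N+](=O)[O-])c1` here and `[O:8]=[C:4]([O:9][OH:3])c1ccc(Cl)cc1` in the 4-chlorophenyl member. Reading the labels, O3 leaves O9 and ends up bonded to both C6 and C10, closing the three-membered ring of `C[C@:6]1(F)[CH2:10][O:3]1`, while H3 moves from O3 to O8. So C10-O3, C6-O3 and H3-O8 form, and O3-O9 and O3-H3 break.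

The swapped group is bonded to C4, and C4 stays bonded to both O8 and O9 across the arrow. Those two oxygens are the reacting atoms next to it: O9 lets go of O3, and O8 takes up H3. The alkene carbons C6 and C10 sit out past O3.

Two things to pin down. Does the barrier respond to the swap, and by how much? And with the group so close to O8 and O9, how do O3-O9 and H3-O8 stand against the other bonds in each member?

Barrier now. Unless something else is named, an energy here is an electronic energy at ωB97M-V/def2-TZVP on geometries from B3LYP-D3(BJ)/def2-SVP in the gas phase and a barrier is counted from the separated molecules. For this pair, from the 4-chlorophenyl member to the 3-nitrophenyl member the barrier in electronic energy above the separated molecules at ωB97M-V/def2-TZVP//B3LYP-D3(BJ)/def2-SVP in the gas phase goes down by 1.5 kcal/mol, from 23.2 kcal/mol to 21.7 kcal/mol.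

On to each transition state. By bond order is meant the Wiberg bond order in the IAO basis, by charge the IAO charge, at B3LYP-D3(BJ)/def2-SVP.

Begin with O3-O9, the bond at O9. Against the bond to the substituted alkene carbon, O3-O9 is further along than C6-O3 at the transition state of the 3-nitrophenyl member, and O3-O9 is further along than C6-O3 at the transition state of the 4-chlorophenyl member. Against the bond to the hydrogen, at the transition state of the 3-nitrophenyl member, O3-H3 is less advanced than O3-O9, and at the transition state of the 4-chlorophenyl member, O3-O9 is further along than O3-H3. Then its neighbour on the other oxygen: O3-O9 is further along than H3-O8 at the transition state of the 3-nitrophenyl member, and at the transition state of the 4-chlorophenyl member, H3-O8 is less advanced than O3-O9.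

Now the hydrogen itself, on its way from O3 to O8. Here at the transition state of the 3-nitrophenyl member, H3-O8 and O3-H3 are about equally far along, and H3-O8 and O3-H3 are about equally far along at the transition state of the 4-chlorophenyl member.

Over to the methylene end of the alkene, where C10-O3 forms. In the one reaction C10-O3 is further along than H3-O8 at the transition state of the 3-nitrophenyl member, and in the other at the transition state of the 4-chlorophenyl member, H3-O8 is less advanced than C10-O3.

Overall progress and the charges on the reacting atoms are next. The two members are about the same in the mean share of their change in bond order that the several forming and breaking bonds have made, the charge on C10, the charge on C6, the charge on O3, the charge on H3, the charge on O9, the charge on O8 and the synchronicity, all at the transition state. As for position on the path, the transition state is early in both members.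

And where does the step end? The reaction energy in electronic energy between the separate, relaxed molecules of the two sides at ωB97M-V/def2-TZVP//B3LYP-D3(BJ)/def2-SVP in the gas phase for the 4-chlorophenyl member, -54.1 kcal/mol, and that for the 3-nitrophenyl member, -54.8 kcal/mol, are about the same.

Worth keeping beside the first pair of barriers: the barrier in electronic energy above the separated molecules at B3LYP-D3(BJ)/def2-SVP in the gas phase for the 4-chlorophenyl member, 12.0 kcal/mol, is higher than that for the 3-nitrophenyl member, 10.4 kcal/mol.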